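`C[c:3]1[n:5][c:4](N)o[c:1]1C`

Both members are five-membered rings holding an oxygen and N5, with an amino group on C4 and a methyl group on C1. The methyl member is `C[c:3]1[n:5][c:4](N)o[c:1]1C`, the hydrogen member `C[c:1]1o[c:4](N)[n:5][cH:3]1`. The one change sits on C3: a methyl group in one case, a hydrogen in the other.

What must happen to the ring? C4-C1 forms across the ring oxygen. That closes a ring of three atoms, fused to a ring of four atoms that holds C3 and N5. For the methyl member the step reads `C[c:3]1[n:5][c:4](N)o[c:1]1C>>C[C:3]1=[N:5][C:4]2(N)O[C:1]21C`.

Where does the varied group stand relative to the reacting atoms? C3 is joined to C1, one end of the new bond, and takes no part in that bond itself. In the methyl member the two methyl groups stand on neighbouring ring atoms.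

What would one expect from the structures alone? The forecaster reasoned that the two neighbouring methyl groups press on each other in the flat reactant. It reasoned that the methyl group on C1 would swing away as C1 becomes pyramidal, so that this pressure should be partly relieved at the transition state. The forecaster thought that a methyl group on C3 would also stabilise the developing double bond to N5 and a partial positive character on C3. Both effects should help the methyl member, and the forecaster expected the effect to be small because the group sits one atom away from the forming bond.

How high are the barriers? On the convention: unless something else is named, an energy here is an electronic energy at ωB97M-V/def2-TZVP on geometries from B3LYP-D3(BJ)/def2-SVP in the gas phase, and a barrier is counted from the minimum at the reactant end of the path. On the direction, the blind forecast that the methyl member would have the lower barrier holds: the barrier in electronic energy above the minimum at the reactant end of the path at ωB97M-V/def2-TZVP//B3LYP-D3(BJ)/def2-SVP in the gas phase for the methyl member, 82.9 kcal/mol, is lower than that for the hydrogen member, 86.6 kcal/mol. From one member to the other, the calculation gives that the barrier in electronic energy above the minimum at the reactant end of the path at ωB97M-V/def2-TZVP//B3LYP-D3(BJ)/def2-SVP in the gas phase of the methyl member lies 3.7 kcal/mol below that of the hydrogen member. On the size, the blind forecast of 1.5 kcal/mol for the gap by which the methyl member would lie below the other, both barriers taken in electronic energy above the minimum at the reactant end of the path at ωB97M-V/def2-TZVP//B3LYP-D3(BJ)/def2-SVP in the gas phase, came out 2.2 kcal/mol too small.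

What do the two transition states look like? On wording, by bond order is meant the Wiberg bond order in the IAO basis, at B3LYP-D3(BJ)/def2-SVP. According to the calculation, the transition state is central in both members, and the two members are about the same in the C4-C1 distance and the share of its change in bond order that C4-C1 has made, all at the transition state.

Where does the step end? The calculation finds that the reaction energy in electronic energy between the minima at the two ends of the path at ωB97M-V/def2-TZVP//B3LYP-D3(BJ)/def2-SVP in the gas phase for the methyl member, 68.4 kcal/mol, is lower than that for the hydrogen member, 72.3 kcal/mol.

What does the geometry's own method say? The calculation gives a barrier for the methyl member of 86.7 kcal/mol in electronic energy above the minimum at the reactant end of the path at B3LYP-D3(BJ)/def2-SVP in the gas phase. Beside it stands a barrier for the hydrogen member of 89.9 kcal/mol in electronic energy above the minimum at the reactant end of the path at B3LYP-D3(BJ)/def2-SVP in the gas phase.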